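What barrier and what transition state belong to the step `N#[C:2][C:4](=[O:6])[NH2:3]>>[O+:6]#[C-:4].N#[C:2][NH2:3]`?

The forecaster could see the structures, the bonds that change, the level and the medium, and it could see no number of the calculation. As drawn, C4 is bonded to O6, to C2 and to N3, and C2 carries the nitrile nitrogen. N3-C2 forms, while C4-C2 and C4-N3 break, and C4 leaves with O6 as a diatomic fragment.

The forecaster reasoned that N3 would shift from C4 onto C2 through a three-membered arrangement of C4, C2 and N3. It thought that this geometry would give poor overlap for the new N3-C2 bond. It reasoned that breaking two bonds at one carbon would be costly, and that C2 would be a poor target for the lone pair on N3. The forecaster judged that nothing on the substrate would help much. At the saddle point C4-C2 was expected to be stretched beyond a normal single bond. N3-C2 was expected to be still long, with the C4-O6 fragment bridged over both atoms. The forecaster reasoned that breaking and making would be comparably advanced and that the step would not be strongly downhill, so the transition state should be central.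

What follows is electronic energy at ωB97M-V/def2-TZVP on geometries from B3LYP-D3(BJ)/def2-SVP in the gas phase wherever nothing else is named, with each barrier counted from the minimum at the reactant end of the path. The calculation gives a barrier in electronic energy above the minimum at the reactant end of the path at ωB97M-V/def2-TZVP//B3LYP-D3(BJ)/def2-SVP in the gas phase that comes to 84.8 kcal/mol. The blind forecast of 62.0 kcal/mol for the barrier in electronic energy above the minimum at the reactant end of the path at ωB97M-V/def2-TZVP//B3LYP-D3(BJ)/def2-SVP in the gas phase lies 22.8 kcal/mol under the calculated value. Next comes a reaction energy in electronic energy between the minima at the two ends of the path at ωB97M-V/def2-TZVP//B3LYP-D3(BJ)/def2-SVP in the gas phase that comes to 13.5 kcal/mol.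

Now the geometry of the step. The two bonds at C4 that break start from C4-C2 at 1.49 Å at the reactant end of the path and C4-N3 at 1.36 Å. The bond that forms ends with N3-C2 at 1.34 Å at the product end of the path. On its way there, the optimised structure has N3-C2 at 1.61 Å at the transition state. The forecast of 1.70 Å for N3-C2 is 0.09 Å longer than the calculated value and counts as a hit. The same structure has C4-C2 at 1.43 Å. The forecast of 2.05 Å for C4-C2 is 0.62 Å longer than the calculated value. The bond from C4 to the migrating nitrogen stands with C4-N3 at 1.85 Å.

The electronic side of the same geometry comes next. Charges are IAO charges and bond orders are Wiberg bond orders in the IAO basis, at B3LYP-D3(BJ)/def2-SVP. The three bonds on the list of those that form or break have an N3-C2 bond order of 0.65 at the transition state, a C4-C2 bond order of 1.05 and a C4-N3 bond order of 0.50. The departing fragment has a C4-O6 bond order of 2.13. N3 goes from a charge of -0.46 e on N3 at the reactant end of the path to a charge of -0.52 e on N3 at the transition state. C4 goes from a charge of 0.42 e on C4 at the reactant end of the path to a charge of 0.46 e on C4 at the transition state.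

How far has each bond come? N3-C2 has made 53% of its change in bond order, and C4-N3 has made 60% of its change in bond order. C4-C2 has made -9% of its change in bond order. Breaking and making are thus less evenly advanced than the forecaster guessed, with C4-C2 behind the other two bonds. The three forming and breaking bonds have made 34% of their change in bond order on average, with a synchronicity of 0.37 at the transition state. Along the path C4-C2 lags behind N3-C2, and along the path C4-C2 lags behind C4-N3. The path runs in two stages through a single transition state, with no minimum between them. The blind forecast that the transition state would be central does not hold: the saddle point is early.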